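The step under discussion is `C[C:2]#[N+:4][CH2-:3].C[C:7](C)=[N:1]C(F)(F)F>>C[C:2]1=[N:4][CH2:3][N:1](C(F)(F)F)[C:7]1(C)C`. On the left, a methyl group sits on C2, which is triply bonded to N4, and N4 carries the methylene carbon C3; as drawn, N4 bears a formal positive charge and C3 a formal negative one. Partner A is `[CH2-:3][N+:4]#[C:2]C`, which bears C2, C3 and N4, and partner B is `C[C:7](C)=[N:1]C(F)(F)F`, which bears N1 and C7. In this second molecule, C7 bears two methyl groups and is doubly bonded to N1, and N1 bears the trifluoromethyl group. The step drawn here, read from left to right, is a 1,3-dipolar cycloaddition of a nitrile ylide to an imine.

Two bonds have to form, C2-C7 and C3-N1, and C7-N1 drops to a single bond while C2-N4 drops to a double bond. The product is a five-membered ring. In it, C2 keeps its methyl group, C7 its two methyl groups and N1 its trifluoromethyl group. The drawing leaves several matters open. Do the two new bonds come into being at the same pace, and if they differ, which one has come further at the saddle point? Which partner gives electrons to the other? What does it cost to bend each partner into shape?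

Start with the geometry. The saddle point shows lengths of 2.17 Å for C2-C7 and 2.69 Å for C3-N1 at the transition state, and the product end of the path has a C2-C7 distance of 1.54 Å at the product end of the path and a C3-N1 distance of 1.47 Å. For the electronic picture, by bond order is meant the Wiberg bond order in the IAO basis, by charge the IAO charge, at B3LYP-D3(BJ)/def2-SVP. At the transition state, C2-C7 is further along than C3-N1, because the bond order of C2-C7 at the transition state, 0.33, is larger than that of C3-N1, 0.13. In progress, C2-C7 stands at 34% of its change in bond order at the transition state, and C3-N1 stands at 13% of its change in bond order. Of the bonds already present, the optimised structure has a C7-N1 bond order of 1.51 and a C3-N4 bond order of 1.59. On average the two forming bonds stand at 24% of their change in bond order, and the transition state is early.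

Now the direction of electron flow. Among the frontier orbitals, the gap from the HOMO of partner B to the LUMO of partner A at B3LYP-D3(BJ)/def2-SVP, 7.6 eV, is larger than the gap from the HOMO of partner A to the LUMO of partner B at B3LYP-D3(BJ)/def2-SVP, 4.1 eV. The charges bear on the same question. On partner B, the path runs from N1 with a charge of -0.35 e at the reactant end of the path to N1 with a charge of -0.43 e at the transition state. On partner A, it runs from C3 with a charge of -0.29 e at the reactant end of the path to C3 with a charge of -0.17 e at the transition state.

Energies come next, and barriers are counted from the complex of the two partners; unless something else is named they are given in electronic energy, in the gas phase, at M06-2X/def2-TZVP//B3LYP-D3(BJ)/def2-SVP. How high is the barrier? The calculation gives a 6.2 kcal/mol barrier in electronic energy above the complex of the two partners at M06-2X/def2-TZVP//B3LYP-D3(BJ)/def2-SVP in the gas phase. As for the price of reshaping the partners, the electronic distortion energy of partner A at B3LYP-D3(BJ)/def2-SVP in the gas phase, 6.6 kcal/mol, is smaller than that of partner B, 9.2 kcal/mol. Set against that cost stands an electronic interaction energy of -19.5 kcal/mol between the two distorted partners at the transition state at B3LYP-D3(BJ)/def2-SVP in the gas phase. Where does the step end? The path closes with a reaction energy of -60.0 kcal/mol in electronic energy between the minima at the two ends of the path at M06-2X/def2-TZVP//B3LYP-D3(BJ)/def2-SVP in the gas phase.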